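The question: when `C[C@@H]1C=C(C(F)(F)F)CC(=O)O1` gives up carbon dioxide, what separates the path to the Z-alkene from the path to the E-alkene?

The two paths share their starting structure and their list of changing bonds. The drawn reactant has a six-membered ring that holds one ring oxygen atom, and the labelled form is `C[C@@H:5]1[CH:9]=[C:3](C(F)(F)F)[CH2:7][C:1](=O)[O:6]1`. Reading around the ring, C5 carries the methyl group and is bonded to O6. C9 stands in a double bond to C3, and C3 carries the trifluoromethyl group. C7 is a methylene group between C3 and C1, and C1 is the carbonyl carbon, bonded to O6, which closes the ring back to C5.

Two bonds break on each path, C7-C1 and C5-O6, and carbon dioxide leaves with C1 and O6. No bond forms as drawn; every other change is a change of order. O6-C1 rises to a double bond. C7-C3 rises to a double bond, which turns C7 into a methylene end. C3-C9 drops to a single bond. C9-C5 rises to a double bond. The methyl group and the trifluoromethyl group lose no bond. C5 starts as a stereocentre and ends as an alkene carbon.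

The fork lies at that last double bond, which has Z geometry on one path and E geometry on the other. The Z-alkene path is `C[C@@H:5]1[CH:9]=[C:3](C(F)(F)F)[CH2:7][C:1](=O)[O:6]1>>C/[CH:5]=[CH:9]\[C:3](C(F)(F)F)=[CH2:7].O=[C:1]=[O:6]`. The E-alkene path is `C[C@@H:5]1[CH:9]=[C:3](C(F)(F)F)[CH2:7][C:1](=O)[O:6]1>>C/[CH:5]=[CH:9]/[C:3](C(F)(F)F)=[CH2:7].O=[C:1]=[O:6]`. The atoms and bonds carry the same labels on both, and only the geometry of the diene tells them apart.

What is open can be put as four questions. How long are the two breaking bonds at each transition state? Which of the two has come further? How high is each barrier? Which path does the calculation favour?

Take the distances and the progress of the breaking bonds in turn, and for that progress, bond orders are Wiberg bond orders in the IAO basis, at B3LYP-D3(BJ)/def2-SVP. The optimised structure has C7-C1 at 1.81 Å and C5-O6 at 2.23 Å at the Z-alkene transition state. Of this pair, at the Z-alkene transition state, C7-C1 is less advanced than C5-O6. For the other member, the calculation finds C7-C1 at 1.77 Å and C5-O6 at 2.21 Å at the E-alkene transition state. Here too the pair can be ranked: at the E-alkene transition state, C7-C1 is less advanced than C5-O6. As for position along the path, the transition state is central in both paths.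

Now the heights. The level is ωB97M-V/def2-TZVP//B3LYP-D3(BJ)/def2-SVP in the gas phase and the energies are given in electronic energy, unless something else is named; a barrier is counted from the reactant at its lowest located minimum. Set side by side, going from the E-alkene path to the Z-alkene path raises the barrier in electronic energy above the reactant at its lowest located minimum at ωB97M-V/def2-TZVP//B3LYP-D3(BJ)/def2-SVP in the gas phase by 7.7 kcal/mol, from 45.0 kcal/mol to 52.7 kcal/mol. The verdict on the fork is plain: the E-alkene path is favoured over the Z-alkene path, of the paths computed.

What sets the two transition states apart? One distance is the place to look: C7-C1 at the E-alkene transition state, 1.77 Å, is shorter than that bond at the Z-alkene transition state, 1.81 Å. For the other measures of the saddle points, the two paths are about the same in the C5-O6 distance, the mean share of their change in bond order that the two breaking bonds have made and the synchronicity, all at the transition state.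

The products differ as drawn in the geometry at C9-C5 alone. Turning to the two sides of each reaction, the reaction energy in electronic energy between the separate, relaxed molecules of the two sides at ωB97M-V/def2-TZVP//B3LYP-D3(BJ)/def2-SVP in the gas phase on the Z-alkene path, 5.6 kcal/mol, is higher than that on the E-alkene path, 3.4 kcal/mol. A second pair of barriers stands beside these: the barrier in electronic energy above the reactant at its lowest located minimum at B3LYP-D3(BJ)/def2-SVP in the gas phase on the E-alkene path, 38.8 kcal/mol, is lower than that on the Z-alkene path, 45.9 kcal/mol.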